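`CO[C:5](=[CH2:8])[O:6][CH2:1]/[CH:3]=[CH:4]/c1ccncc1`

Two bonds carry this case, C8-C4 to be made and O6-C1 to be broken, and you can find both in the reaction as drawn: `CO[C:5](=[CH2:8])[O:6][CH2:1]/[CH:3]=[CH:4]/c1ccncc1>>CO[C:5]([CH2:8][C@H:4](c1ccncc1)[CH:3]=[CH2:1])=[O:6]`. Let us read the reactant slowly, with its labels: `CO[C:5](=[CH2:8])[O:6][CH2:1]/[CH:3]=[CH:4]/c1ccncc1`. What is attached to what? C5 carries a methoxy group, the oxygen O6 and a double bond to the methylene carbon C8. O6 is joined to C1, C1 is joined to C3, and C3 is double-bonded to C4. C4 bears a pyridine ring, attached at the carbon opposite the ring nitrogen. That ring and the methoxy group stay as they are, and you can leave them aside while you follow the bonds.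

What do you meet when you walk along the chain? Start at C8, pass through C5, O6, C1 and C3, and you arrive at C4: six atoms in a row, with C8 and C4 at its two ends. Now turn to the product with its labels: `CO[C:5]([CH2:8][C@H:4](c1ccncc1)[CH:3]=[CH2:1])=[O:6]`. C5 has become the carbon of a methyl ester, and C1 is the methylene end of a vinyl group. C4 carries a hydrogen, the pyridine ring, C3 and C8. Compare the drawings bond by bond. C5-O6 rises to a double bond, and C8-C5 drops to a single bond. At the other end of the chain, C1-C3 rises to a double bond, and C3-C4 drops to a single bond. The reactant has two double bonds in this chain, the product has two as well, and they stand in new places.

Where is the fork, then, if the bonds are the same on each route? It lies in the shape of the saddle point. The reacting atoms form a ring of six atoms there, and the two paths go by the names boat and chair. On the boat path those six atoms lie roughly as in the boat form of cyclohexane, on the chair path roughly as in its chair form. That leaves you three questions. How far has each bond come at each saddle point? Where do the two structures differ? And how high is the barrier on each path?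

You need a measure for the first question: bond orders are Wiberg bond orders in the IAO basis, at B3LYP-D3(BJ)/def2-SVP. Begin with the boat path. The optimised structure has C8-C4 at 2.58 Å and O6-C1 at 1.90 Å at the boat transition state. Which of the two bonds has come further there? At the boat transition state, C8-C4 is less advanced than O6-C1. Now turn to the chair path. In the calculation you find C8-C4 at 2.50 Å and O6-C1 at 1.89 Å at the chair transition state. And which bond has come further on this path? At the chair transition state, O6-C1 is further along than C8-C4.

Where on the path do these saddle points stand? The transition state is early in both paths. What else do the two structures share? The two paths are about the same in the O6-C1 distance, the share of its change in bond order that C8-C4 has made and the share of its change in bond order that O6-C1 has made, all at the transition state. And where do they part? C8-C4 at the chair transition state, 2.50 Å, is shorter than that bond at the boat transition state, 2.58 Å.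

Now for the energies, and one convention: energies are given in electronic energy at ωB97M-V/def2-TZVP//B3LYP-D3(BJ)/def2-SVP in the gas phase and a barrier is counted from the reactant at its lowest located minimum, unless something else is named. Both paths end at `C=C[C@H](CC(=O)OC)c1ccncc1`. Between the two ends of each path, the reaction energy in electronic energy between the reactant and the product, each at its lowest located minimum at ωB97M-V/def2-TZVP//B3LYP-D3(BJ)/def2-SVP in the gas phase on the chair path, -33.0 kcal/mol, and that on the boat path, -33.0 kcal/mol, are about the same. How high is the barrier on each path? Going from the chair path to the boat path raises the barrier in electronic energy above the reactant at its lowest located minimum at ωB97M-V/def2-TZVP//B3LYP-D3(BJ)/def2-SVP in the gas phase by 1.6 kcal/mol, from 25.0 kcal/mol to 26.6 kcal/mol. In this pair, the chair path is favoured over the boat path, of the paths computed. One more pair of barriers belongs here: the barrier in electronic energy above the reactant at its lowest located minimum at B3LYP-D3(BJ)/def2-SVP in the gas phase on the boat path, 21.0 kcal/mol, is higher than that on the chair path, 19.9 kcal/mol.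

And the C8-C4 distance at the transition state, beside the barrier?

In this pair the lower barrier in electronic energy above the reactant at its lowest located minimum at ωB97M-V/def2-TZVP//B3LYP-D3(BJ)/def2-SVP in the gas phase goes with the shorter C8-C4 distance at the transition state.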